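Someone handed only the structures looks at once at the ring on the left of this reaction: `Fc1ccccc1[N:4]1[C:9](c2ccccc2)=[CH:10][C:3](=[O:5])[C:6]1=[O:2]>>Fc1ccccc1/[N:4]=[C:9](\c1ccccc1)[CH:10]=[C:3]=[O:5].[C-:6]#[O+:2]`. The step drawn here, read from left to right, is a loss of carbon monoxide from a pyrrole-2,3-dione to an imidoylketene. The ring has five members, N4, C9, C10, C3 and C6. N4 carries the fluorophenyl group, C9 carries the phenyl group, and C9 is double-bonded to C10. C3 bears O5, and C6 bears O2. Two bonds break, N4-C6 and C6-C3, and C6 leaves with O2 as carbon monoxide. In the open chain N4-C9 rises to a double bond, C10-C9 drops to a single bond, and C3-C10 rises to a double bond, while in the carbon monoxide C6-O2 rises to a triple bond.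

The forecaster reasoned that the two breaking bonds were unequal partners. The forecaster judged C6-C3 to be the weaker link because it joins two carbonyl carbons. It reasoned that cleavage of this bond would let the lone pair on N4 begin to reorganize. The forecaster argued that N4-C6 would retain amide-type bonding and would resist stretching until late. C6-C3 was thought to be largely broken at the transition state. N4-C6 should then be only slightly lengthened at that point. The forecaster pictured the nitrogen lone pair and the phenyl group on C9 as helpers in that structure.

The forecaster thought that a five-membered ring would release little on opening. It reasoned that the imidoylketene would be a reactive species of high energy. The forecaster argued that expelling carbon monoxide would cost a good deal of bonding before the new pi bonds could form. The forecaster inferred the height of the barrier from those costs. The transition state was expected to lie in the central region because one bond would be largely broken while the other would have only begun to lengthen.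

The calculation takes these questions one at a time, beginning with the energy. All energies here come under one convention: barriers are counted from the minimum at the reactant end of the path; unless something else is named they are given in electronic energy, in the gas phase, at ωB97M-V/def2-TZVP//B3LYP-D3(BJ)/def2-SVP. The climb to the saddle point comes out as a 39.7 kcal/mol barrier in electronic energy above the minimum at the reactant end of the path at ωB97M-V/def2-TZVP//B3LYP-D3(BJ)/def2-SVP in the gas phase. The blind forecast of 33.0 kcal/mol for the barrier in electronic energy above the minimum at the reactant end of the path at ωB97M-V/def2-TZVP//B3LYP-D3(BJ)/def2-SVP in the gas phase lies 6.7 kcal/mol under the calculated value. For the step as a whole the calculation has a reaction energy of 24.0 kcal/mol in electronic energy between the minima at the two ends of the path at ωB97M-V/def2-TZVP//B3LYP-D3(BJ)/def2-SVP in the gas phase. The path runs in one stage.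

The geometry comes next, starting with the bond from the ring nitrogen to the departing carbon. The optimised ring has N4-C6 at 1.41 Å at the reactant end of the path, and the saddle point has N4-C6 at 2.12 Å at the transition state. The forecast of 1.60 Å for N4-C6 is 0.52 Å shorter than the calculated value. The link between the two carbonyl carbons is the other bond to inspect. The ring has C6-C3 at 1.56 Å at the reactant end of the path, and the saddle point has C6-C3 at 2.24 Å at the transition state. The forecast of 2.05 Å for C6-C3 is 0.19 Å shorter than the calculated value.

A second measure of the same structure comes from the bonding itself: the bond orders are of Wiberg's kind, in the IAO basis and the charges are IAO charges, at B3LYP-D3(BJ)/def2-SVP. The bond order of N4-C6 at the transition state, 0.28, and that of C6-C3, 0.26, are about the same. The departing carbonyl shows C6-O2 with a bond order of 2.35 at the transition state. Along the chain that remains, the saddle point shows N4-C9 with a bond order of 1.59, C3-C10 with a bond order of 1.49 and C10-C9 with a bond order of 1.18. The ketene end of that chain shows O5-C3 with a bond order of 1.99.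

The atoms at the breaking bonds can be read in pairs of charges. The ring nitrogen goes from a charge of -0.17 e on N4 at the reactant end of the path to a charge of -0.25 e on N4 at the transition state. The departing carbon goes from a charge of 0.38 e on C6 at the reactant end of the path to a charge of 0.19 e on C6 at the transition state. The carbon that stays behind in the ketene goes from a charge of 0.30 e on C3 at the reactant end of the path to a charge of 0.44 e on C3 at the transition state.

How far have the two breaking bonds travelled at the saddle point? N4-C6 has covered 75% of the way to its product bond order, and C6-C3 has covered 71% of the way to its product bond order. The two breaking bonds have made 73% of their change in bond order on average, with a synchronicity of 0.97 at the transition state. The blind forecast that the transition state would be central does not hold: this is a late transition state.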